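On seeing the structures, the forecaster thought of a four-centre fragmentation in which a whole methyl group has to change partners. The reactant is `CCCN(C)N`, with labels `C[N:3](N)[CH2:2][CH2:1][CH3:7]`. The propyl chain hangs on N3 through C2, then comes C1, and the terminal methyl carbon is C7. The products are `[CH2:2]=[CH2:1]` and `C[N:3]([CH3:7])N`. Reading one drawing against the other, C7-N3 forms, C1-C7 breaks and C2-N3 breaks, while C2-C1 rises to a double bond. The four reacting atoms C1, C2, N3 and C7 make a ring of four at the saddle point.

The forecaster reasoned that a saturated carbon lacks the round orbital of a hydrogen atom, so that it should bridge two centres poorly. It reasoned that such a methyl transfer would therefore cost a great deal of energy. The forecaster judged that the substituents on nitrogen would give no help, and that the unactivated chain should keep charge separation small. In the forecaster's view the barrier would be set by the partial loss of two old bonds, with the new bond and the new pi bond expected to give little back at that point. The forecaster assumed an energy balance near zero between the two sides, so it expected a central transition state. It pictured the migrating carbon as equally distant from the atom it leaves and the atom it joins, and it expected both distances to be stretched beyond ordinary single bonds.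

Now the geometry of the saddle point itself. The calculation gives 2.02 Å for C7-N3 and 2.50 Å for C1-C7 and 1.53 Å for C2-N3 at the transition state. To put the bonds on a common scale a convention is needed: charges are IAO charges and bond orders are Wiberg bond orders in the IAO basis, at B3LYP-D3(BJ)/def2-SVP on the data set's geometries. The methyl carbon shows a C7-N3 bond order of 0.45 at the transition state and a C1-C7 bond order of 0.46. The bond from nitrogen to the chain shows a C2-N3 bond order of 0.87, and the coming ethylene bond shows a C2-C1 bond order of 1.12. On how far each has come: C7-N3 has made 44% of its change in bond order, and C1-C7 has made 55% of its change in bond order. For the third bond, C2-N3 has made 12% of its change in bond order. Set side by side, C1-C7 is further along than C2-N3 at the transition state, and at the transition state, C2-N3 is less advanced than C7-N3. As an average, the three forming and breaking bonds have made 37% of their change in bond order on average at the transition state, and the calculation gives a synchronicity of 0.66 at the transition state. The charges in the ring show C1 with a charge of -0.53 e at the transition state and C7 with a charge of -0.36 e.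

What does this ring of four cost? A word on the energies: barriers are counted from the reactant as the data set optimised it on its own; unless something else is named they are given in electronic energy, in the gas phase, at B3LYP-D3/TZVP. The RGD1 data set gives the energies, at B3LYP-D3/TZVP; ours, on the set's geometries, are the bond orders and charges, at B3LYP-D3(BJ)/def2-SVP; the set assigned the saddle point to this reaction with a trained classifier, and it reports no path followed from it at a DFT level. The calculation gives a barrier in electronic energy at B3LYP-D3/TZVP in the gas phase (above the reactant as the data set optimised it on its own) that comes to 98.5 kcal/mol. Between the two sides it gives a reaction energy of 24.2 kcal/mol in electronic energy at B3LYP-D3/TZVP in the gas phase (between the molecules of the two sides, each as the data set optimised it on its own). At this level the reaction is more uphill than the near-zero balance that the forecaster assumed. For the back reaction, ethylene and the dimethyl hydrazine face a reverse barrier of 74.3 kcal/mol in electronic energy at B3LYP-D3/TZVP in the gas phase (above the separate products, each as the data set optimised it on its own).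

That leaves the verdicts, item by item. On the height of the barrier: the blind forecast of 63.0 kcal/mol for the barrier in electronic energy at B3LYP-D3/TZVP in the gas phase (above the reactant as the data set optimised it on its own) came out 35.5 kcal/mol too low. On the new bond to nitrogen: the blind forecast of 2.10 Å for C7-N3 at the transition state came out 0.08 Å too long, which counts as a hit. On the bond that the methyl group gives up: the forecast of 2.10 Å for C1-C7 came out 0.40 Å too short. On the position of the saddle point: the blind forecast that the transition state would be central does not hold: the transition state is early.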